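A: Look at the reactant `C[CH:5](N[CH:4]=[O:3])[N:9]=O`. C5 carries a methyl group, a hydrogen, the nitroso nitrogen N9 and the amide nitrogen. That same amide nitrogen is bonded to the formyl carbon C4, which is double-bonded to O3.

B: And the product `C[CH:5]1N[CH:4]1[O:3][N:9]=O`?

A: There C5, the ring nitrogen and C4 make up a three-membered ring, and O3 links C4 to N9. In the whole reaction `C[CH:5](N[CH:4]=[O:3])[N:9]=O>>C[CH:5]1N[CH:4]1[O:3][N:9]=O` C5-C4 forms and N9-O3 forms, while C5-N9 breaks. C4-O3 drops to a single bond.

B: So the nitroso group leaves carbon and ends up on oxygen, in the same step that closes the small ring. Which atoms are involved at the saddle point?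

A: C5, C4, O3 and N9. At the transition state the reacting atoms form a ring of four atoms. The saddle point and the minima on both sides of it were optimised at B3LYP-D3(BJ)/def2-SVP, and the other levels are single points on those structures.

B: Then the open questions are plain. How high is the barrier at the level of the optimisation? What does each of the other levels give for it? And what about the reaction energy? Settle the conventions before any value.

A: Here they are: barriers are counted from the minimum at the reactant end of the path; unless something else is named they are given in electronic energy, in the gas phase, at B3LYP-D3(BJ)/def2-SVP.

B: Good. Now the barriers, beginning with the two levels that share a basis set.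

A: For this migration, the barrier in electronic energy above the minimum at the reactant end of the path in the gas phase, always with the saddle point and the minima on both sides as optimised at B3LYP-D3(BJ)/def2-SVP, comes to 73.6 kcal/mol at B3LYP-D3(BJ)/def2-SVP, 73.7 kcal/mol at B3LYP/def2-SVP and 79.6 kcal/mol at M06-2X/def2-TZVP.

B: And the energy between the two ends of the path?

A: The optimisation level yields a reaction energy of 43.7 kcal/mol in electronic energy between the minima at the two ends of the path at B3LYP-D3(BJ)/def2-SVP in the gas phase. Next to it stands a reaction energy of 43.0 kcal/mol in electronic energy between the minima at the two ends of the path at B3LYP/def2-SVP//B3LYP-D3(BJ)/def2-SVP in the gas phase. The third level returns a reaction energy of 40.5 kcal/mol in electronic energy between the minima at the two ends of the path at M06-2X/def2-TZVP//B3LYP-D3(BJ)/def2-SVP in the gas phase.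

B: Now the shifts in the barrier, in the same order. What does the dispersion term do?

A: In this calculation, at B3LYP-D3(BJ)/def2-SVP, in electronic energy, the D3(BJ) dispersion term moves the barrier, counted from the minimum at the reactant end of the path, by 0.1 kcal/mol, which counts as about the same.

B: And the third level?

A: For the same saddle point, set against B3LYP-D3(BJ)/def2-SVP, M06-2X/def2-TZVP//B3LYP-D3(BJ)/def2-SVP raises the barrier, counted from the minimum at the reactant end of the path, by 6.0 kcal/mol, both in electronic energy in the gas phase.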